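Take `O=[S@@:1](C(F)(F)F)[O:2][CH2:3][CH:6]=[CH2:4]>>O=[S@:1](C(F)(F)F)([CH2:4][CH:6]=[CH2:3])=[O:2]` and ask which bonds have to be made and broken: C4-S1 forms and C3-O2 breaks. As drawn, from left to right, this step is a [2,3] rearrangement of an allyl sulfinate to an allyl sulfone. What does the reactant carry at its reacting atoms? Sulfur S1 bears the trifluoromethyl group, one doubly bonded oxygen and O2, which is singly bonded to S1 and to C3. C3 is a methylene carbon joined to C6, and C6 is doubly bonded to C4, the methylene end of the allyl chain. And the product? There you find S1 bonded to the trifluoromethyl group, to two doubly bonded oxygens and to C4. What happens to the multiple bonds? O2-S1 rises to a double bond, C4-C6 drops to a single bond, and C6-C3 rises to a double bond, which makes C3 the methylene end of the chain. Neither structure carries a formal charge. What shape do the reacting atoms take at the saddle point? S1, O2, C3, C6 and C4 form a ring of five atoms there.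

Every barrier here is an electronic energy at B3LYP-D3(BJ)/def2-SVP; each barrier stands above the reactant at its lowest located minimum; no structure was relaxed in a solvent model: each such model acts on the gas-phase geometries as they are. This step's barrier stands at 31.4 kcal/mol in a conductor-like polarizable continuum model of acetonitrile and at 31.7 kcal/mol in the SMD (solvation model based on density) continuum model of acetonitrile: the change of model shifts the barrier by +0.3 kcal/mol. With 96 steps of this class counted, the median shift of the barrier is +0.5 kcal/mol; eight of ten lie between +0.3 kcal/mol and +0.9 kcal/mol; this step is one of the counted; it lies at the lower edge of that span. As for a further step of this class, the class's rule gives that step's barrier in the SMD model of acetonitrile as the one in the conductor-like model of acetonitrile plus 0.5 kcal/mol, the margin being 0.4 kcal/mol (so far does the span reach from its median); such a margin leaves each model's own error aside; at 0.4 kcal/mol the margin is over half of the median's 0.5 kcal/mol: the rule says which way the barrier shifts rather than how far. On the present step 31.4 kcal/mol plus 0.5 kcal/mol comes out at 31.9 kcal/mol; the calculation in the SMD model of acetonitrile gives 31.7 kcal/mol, so that 0.2 kcal/mol lies between the two, inside the margin; had nothing been added, 0.3 kcal/mol would lie between the two.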